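The cyanomethyl member is `C[N+:3](=[CH2:6])[N-:8]C(=O)C(F)(F)F.N#CC[C:7]#[CH:1]>>C[N:3]1[CH2:6][CH:1]=[C:7](CC#N)[N:8]1C(=O)C(F)(F)F`, and the 4-chlorophenyl member is `C[N+:3](=[CH2:6])[N-:8]C(=O)C(F)(F)F.Clc1ccc([C:7]#[CH:1])cc1>>C[N:3]1[CH2:6][CH:1]=[C:7](c2ccc(Cl)cc2)[N:8]1C(=O)C(F)(F)F`.

Taken from left to right as drawn, each of the two reactions is a 1,3-dipolar cycloaddition of an azomethine imine to an alkyne.

The azomethine imine on the left-hand side is one and the same molecule in the cyanomethyl member and in the 4-chlorophenyl member. Its N3 carries a methyl group and a formal plus charge and is double-bonded to the methylene carbon C6; it is also bonded to N8, which carries a formal minus charge and a trifluoroacetyl group. Beside it on the left-hand side of each member stands a terminal alkyne with the triple bond C1-C7: C1 carries a hydrogen, and C7 carries the group that is changed. The right-hand side of each member is a single molecule, built on a five-membered ring of N3, C6, C1, C7 and N8. Two bonds form: C6-C1 and N8-C7. None of the old bonds is gone outright: C6-N3 drops to a single bond, and C1-C7 is a double bond on the right-hand side. The two formal charges are gone. The one group that is changed sits directly on C7, an atom whose bonds change, on both sides of the arrow. In the cyanomethyl member it is a methylene carbon bearing a cyano group, which puts the cyano group one carbon away from C7. In the 4-chlorophenyl member it is a benzene ring joined to C7 through one ring carbon, with the chlorine on the ring carbon opposite that one.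

The structures of reactants and products were optimised once, at B3LYP-D3(BJ)/def2-SVP, and both levels use them; one definition serves both members: right-hand side less left-hand side, taken between the separate, relaxed molecules of the two sides; which member has the lower, that is the more negative, reaction energy is said only for differences above 1.0 kcal/mol; neither the kind of energy nor the medium changes: each number is an electronic reaction energy in the gas phase. At B3LYP-D3(BJ)/def2-SVP, -63.9 kcal/mol is computed as the reaction energy of the cyanomethyl member, -59.7 kcal/mol as that of the 4-chlorophenyl member, so that the cyanomethyl member lies 4.2 kcal/mol lower. For the reaction energy at B3LYP-D3(BJ)/def2-TZVP the calculation returns -54.5 kcal/mol for the cyanomethyl member and -50.3 kcal/mol for the 4-chlorophenyl member; the cyanomethyl member's reaction energy is the lower of the two, by 4.2 kcal/mol. Run the 4-chlorophenyl member's reaction forwards and the cyanomethyl member's backwards, on paper: the energy of that exchange is the 4-chlorophenyl member's reaction energy less the cyanomethyl member's. As the level changes, the cyanomethyl member's reaction energy shifts by +9.4 kcal/mol, the 4-chlorophenyl member's by +9.4 kcal/mol; the difference is +4.2 kcal/mol both times: unchanged to the tenth. The count for this class covers 263 pairs built from 257 reactions: a pair's difference changes by a median of 0.4 kcal/mol, against 9.1 kcal/mol for a reaction energy alone, both as sizes; in eight pairs out of ten the change is 0.8 kcal/mol or less; ranking is possible at B3LYP-D3(BJ)/def2-SVP for 197 pairs: at B3LYP-D3(BJ)/def2-TZVP the ranking comes out the same in 189, opposite in none, too close to call in 8; the pairs counted for the class include this pair. For one more pair from the class, the difference at B3LYP-D3(BJ)/def2-SVP serves as the estimate at B3LYP-D3(BJ)/def2-TZVP, to within 0.8 kcal/mol eight times out of ten; of the 197 ranked pairs the ranking survives in 189; a difference changes by 0.4 kcal/mol in the median, a reaction energy on its own shifts by 9.1 kcal/mol: at least twice as much; whether either level is right in itself, these counts do not say. In this pair the difference is the same to the tenth at both settings, within the rule's 0.8 kcal/mol; and the cyanomethyl member keeps the lower reaction energy from B3LYP-D3(BJ)/def2-SVP to B3LYP-D3(BJ)/def2-TZVP.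

How often such an estimate holds was counted on some computed cases of the class; for further cases it may hold less often.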